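`Cl[c:1]1o[cH:2][cH:7][cH:5]1.N#C/[CH:6]=[CH:8]/C#N`

Two new bonds have to be made: C1-C6 forms and C2-C8 forms. Nothing is broken outright. Within the furan ring C1-C5 drops to a single bond, C7-C2 drops to a single bond, and C5-C7 rises to a double bond. In the alkene C6-C8 drops to a single bond.

Who brings what? The diene is `Cl[c:1]1[cH:5][cH:7][cH:2]o1`, a ring of five atoms in which C1 carries the chlorine and C2 a hydrogen, with the ring oxygen between them. Its partner is `N#C/[CH:6]=[CH:8]/C#N`, where C6 and C8 each carry a cyano group on opposite sides of the double bond. The product `N#C[C@@H:8]1[C@@H:6](C#N)[C@:1]2(Cl)[CH:5]=[CH:7][C@H:2]1O2` keeps the oxygen as a bridge between C1 and C2.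

What does the saddle point look like? The reacting atoms C1, C5, C7, C2, C8 and C6 form a ring of six atoms there.

How high is the barrier? That question needs a convention before it can take a number: unless something else is named, an energy here is an electronic energy at ωB97M-V/def2-TZVP on geometries from B3LYP-D3(BJ)/def2-SVP in the gas phase, and a barrier is counted from the separated molecules. With that settled, the saddle point stands at a barrier in electronic energy above the separated molecules at ωB97M-V/def2-TZVP//B3LYP-D3(BJ)/def2-SVP in the gas phase that comes to 16.2 kcal/mol.

From where else can the count start? The two molecules can meet in a complex on the way to the saddle point, and that complex is a zero of its own. Counted from there, the same saddle point has a barrier in electronic energy above the complex of the two partners at ωB97M-V/def2-TZVP//B3LYP-D3(BJ)/def2-SVP in the gas phase that comes to 21.8 kcal/mol.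

How far apart do the two zeros lie at the level of the geometries? There, counted from the complex of the two partners the barrier in electronic energy at B3LYP-D3(BJ)/def2-SVP in the gas phase is 7.4 kcal/mol higher than counted from the separated molecules. One caution: in a basis of this size each partner borrows the other's basis functions once the two are close, which lowers the complex and the transition state by a few kcal/mol against the separated molecules (basis-set superposition).

What do other levels make of the same geometries? Set side by side, on the geometries optimised at B3LYP-D3(BJ)/def2-SVP, the saddle point's and those of the minima on both sides, the barrier in electronic energy above the separated molecules in the gas phase comes to 13.8 kcal/mol at B3LYP-D3(BJ)/def2-SVP, 14.0 kcal/mol at M06-2X/6-311+G(d,p), 17.0 kcal/mol at ωB97X-D/6-311+G(d,p), 19.5 kcal/mol at ωB97X-D/def2-TZVP and 16.2 kcal/mol at ωB97M-V/def2-TZVP.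

How does each of them stand against the geometry's own level? For one functional, going from B3LYP-D3(BJ)/def2-SVP to M06-2X/6-311+G(d,p)//B3LYP-D3(BJ)/def2-SVP, in electronic energy in the gas phase, moves the barrier, counted from the separated molecules, by 0.2 kcal/mol, which counts as about the same. For another, going from B3LYP-D3(BJ)/def2-SVP to ωB97X-D/6-311+G(d,p)//B3LYP-D3(BJ)/def2-SVP, in electronic energy in the gas phase, raises the barrier, counted from the separated molecules, by 3.2 kcal/mol. With that functional in the other basis, going from B3LYP-D3(BJ)/def2-SVP to ωB97X-D/def2-TZVP//B3LYP-D3(BJ)/def2-SVP, in electronic energy in the gas phase, raises the barrier, counted from the separated molecules, by 5.7 kcal/mol.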